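`COc1ccc([C@@:4]2(C)[CH:1]=[CH:6][CH2:8]2)cc1`

A methyl group and a para-methoxyphenyl group sit on one carbon, C4, in the step `COc1ccc([C@@:4]2(C)[CH:1]=[CH:6][CH2:8]2)cc1>>COc1ccc(/[C:4](C)=[CH:1]\[CH:6]=[CH2:8])cc1`. The step drawn here, read from left to right, is an electrocyclic ring opening of a cyclobutene.

The reactant holds a four-membered ring. Its atoms run C4, C1, C6, C8 and back to C4. C1 and C6 are joined by the double bond of that ring, and each of them carries one hydrogen. C8 is a methylene carbon with two hydrogens. C4 carries no hydrogen. Its four neighbours are C1, C8, the methyl carbon and a carbon of the benzene ring, all different as drawn, and the structure gives C4 a defined configuration. The methoxy group stands para to C4 on the benzene ring and is bonded to none of the labelled atoms. Every group beyond hydrogen on the labelled atoms therefore stands on C4, which is bonded to both C1 and C8 in the reactant. C1 bears the vinylic hydrogen next to that carbon, and C8 is the other neighbour, with its pair of hydrogens.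

One bond breaks in this step, and it is C4-C8, the ring bond between the carbon bearing the two groups and the methylene carbon. The three other bonds of the ring stay in place with a changed order. C4-C1 rises to a double bond. C6-C8 rises to a double bond. C1-C6 drops to a single bond.

The product is a diene, an open chain of the same four carbons in the sequence C4, C1, C6, C8. Its two double bonds stand at the ends of that chain, with a single bond in the middle. C8 is now a terminal methylene carbon. C4 is now a doubly bonded carbon that still carries the methyl group and the para-methoxyphenyl group, and it is a stereocentre in the reactant alone. The C4-C1 double bond is drawn with a defined geometry. Reactant and product are isomers: each hydrogen stays on its carbon, and the methyl group, the methoxy group and the benzene ring appear unchanged on both sides of the arrow.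

Counted from the minimum at the reactant end of the path, the energies are electronic, at B3LYP-D3(BJ)/def2-SVP in the gas phase; how far a bond has come is measured by the share made of its change in Wiberg bond order from end to end of the path. The step has a barrier of 33.4 kcal/mol and a reaction energy of -11.9 kcal/mol. The saddle point in numbers: C4-C8 2.20 Å (bond order 0.55). There the breaking bond has come 47% of its way; in its class, 210 steps computed alike, the median is 45% and eight of ten lie between 41% and 49%: this step lies inside that span. Halved at the median of their reaction energies, -9.5 kcal/mol, these steps show a median of 46% at the saddle points of the more downhill half and of 43% in the other half: in this class the two halves do not part clearly; this step is of the more downhill half. The 87 classes computed alike, cut in three by their median reaction energies: in the most downhill third (-107.9 kcal/mol to -31.5 kcal/mol) the classes' saddle points lie at a median of 27%, in the middle third at 39%, in the third at the uphill end (-9.5 kcal/mol to +39.7 kcal/mol) at 51%; this step's class, at -9.5 kcal/mol, is of the last third; for related steps textbooks know this direction, the more downhill the earlier the saddle point, as the Hammond postulate.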